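What has to change in `COC(=O)O[CH:10]=[CH2:8].N#Cc1cccc([C:5](=[O:4])[O:7][OH:1])c1>>COC(=O)O[C@H:10]1[CH2:8][O:1]1.N#Cc1cccc([C:5]([OH:4])=[O:7])c1`? C8-O1 and C10-O1 have to form, and so does H1-O4; O1-H1 and O1-O7 have to break. Read from the drawing, O1 leaves the peracid and bridges C8 and C10, so a three-membered ring closes, and C8-C10 drops to a single bond. H1 passes to O4 on the acid side, where C5-O4 drops to a single bond and O7-C5 rises to a double bond. The step drawn here, read from left to right, is an epoxidation of an alkene by a peracid (the Prilezhaev reaction).

A careful reader asks what any barrier for this step stands on. The saddle point and the minima on both sides were optimised at B3LYP-D3(BJ)/def2-SVP in the gas phase, and every other level here is a single point on those geometries. Three things have to be known. How high is the saddle point at the geometry's own level? What do the other levels give for it? How far does each of them lie from the geometry's own number?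

Unless something else is named, an energy here is an electronic energy at B3LYP-D3(BJ)/def2-SVP in the gas phase, and a barrier is counted from the separated molecules. The calculation gives an 11.2 kcal/mol barrier in electronic energy above the separated molecules at B3LYP-D3(BJ)/def2-SVP in the gas phase. That number belongs to one level. What do the single points say? One of them yields a 16.9 kcal/mol barrier in electronic energy above the separated molecules at B3LYP/def2-SVP//B3LYP-D3(BJ)/def2-SVP in the gas phase. The next brings a 13.9 kcal/mol barrier in electronic energy above the separated molecules at B3LYP-D3(BJ)/def2-TZVP//B3LYP-D3(BJ)/def2-SVP in the gas phase. The remaining one comes to a 15.3 kcal/mol barrier in electronic energy above the separated molecules at PBE0-D3(BJ)/def2-SVP//B3LYP-D3(BJ)/def2-SVP in the gas phase.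

The same question goes to the two ends of the equation: what separates the relaxed reactants from the relaxed products? The optimised structures yield a reaction energy in electronic energy between the separate, relaxed molecules of the two sides at B3LYP-D3(BJ)/def2-SVP in the gas phase that comes to -49.8 kcal/mol. In the same sequence of single points, the calculation then has a reaction energy in electronic energy between the separate, relaxed molecules of the two sides at B3LYP/def2-SVP//B3LYP-D3(BJ)/def2-SVP in the gas phase that comes to -50.0 kcal/mol. Next stands a reaction energy in electronic energy between the separate, relaxed molecules of the two sides at B3LYP-D3(BJ)/def2-TZVP//B3LYP-D3(BJ)/def2-SVP in the gas phase that comes to -47.4 kcal/mol. The sequence closes with a reaction energy in electronic energy between the separate, relaxed molecules of the two sides at PBE0-D3(BJ)/def2-SVP//B3LYP-D3(BJ)/def2-SVP in the gas phase that comes to -55.3 kcal/mol.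

Back to the barrier, and to the third question: how far from the geometry's own number does each single point stand? Taking them in the same sequence, set against B3LYP-D3(BJ)/def2-SVP, B3LYP/def2-SVP//B3LYP-D3(BJ)/def2-SVP raises the barrier, counted from the separated molecules, by 5.7 kcal/mol, both in electronic energy in the gas phase. For the next single point, set against B3LYP-D3(BJ)/def2-SVP, B3LYP-D3(BJ)/def2-TZVP//B3LYP-D3(BJ)/def2-SVP raises the barrier, counted from the separated molecules, by 2.7 kcal/mol, both in electronic energy in the gas phase. And for the remaining one, set against B3LYP-D3(BJ)/def2-SVP, PBE0-D3(BJ)/def2-SVP//B3LYP-D3(BJ)/def2-SVP raises the barrier, counted from the separated molecules, by 4.1 kcal/mol, both in electronic energy in the gas phase.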